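`C[Si](C)(C)C[N+:6](=[CH2:5])[CH-:7]/[CH:8]=[CH:9]/C>>C[Si](C)(C)C[N:6]1[CH2:5][C@@H:9](C)[CH:8]=[CH:7]1`

`C/[CH:9]=[CH:8]/[CH-:7][N+:6](c1ccc(C#N)cc1)=[CH2:5]>>C[C@H:9]1[CH2:5][N:6](c2ccc(C#N)cc2)[CH:7]=[CH:8]1`

As drawn, from left to right, either reaction is a 1,5-electrocyclisation of a C-vinyl azomethine ylide.

One change separates the two: the group on N6. The (trimethylsilyl)methyl member has a methylene carbon on N6, and that carbon carries a silicon atom with three methyl groups. The 4-cyanophenyl member has a benzene ring bonded to N6 through a ring carbon, with a cyano group at the para position. The rest of the two reactants is drawn alike. Each is a chain of five atoms: C5, N6, C7, C8, C9. C5 is a methylene end, double-bonded to N6, which has a formal plus charge. C7 has a formal minus charge. C8 and C9 are joined by a double bond, and C9 has a methyl group. In both reactions C5-C9 forms, which closes the chain into a ring. N6-C5 drops to a single bond, C8-C9 drops to a single bond, and C7-C8 rises to a double bond. No bond breaks. The changed group sits on N6, next to C5, one end of the new bond. Each product is a neutral five-membered ring of N6, C5, C9, C8 and C7, with its double bond at C7-C8, the methyl group on C9 and the changed group on N6.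

Gaps of 1.0 kcal/mol or less are left uncalled; either member's barrier starts from the reactant at its lowest located minimum; every barrier below is an electronic energy at B3LYP-D3(BJ)/def2-SVP; both media use one set of geometries, optimised in the gas phase.

In the gas phase, the (trimethylsilyl)methyl member has a barrier of 12.1 kcal/mol and the 4-cyanophenyl member one of 8.4 kcal/mol, a gap of 3.7 kcal/mol with the 4-cyanophenyl member as the lower.

For the (trimethylsilyl)methyl member the barrier in a conductor-like polarizable continuum model of acetonitrile is 12.9 kcal/mol, for the 4-cyanophenyl member it is 8.1 kcal/mol: the 4-cyanophenyl member has the lower barrier, by 4.8 kcal/mol.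

The change from the gas phase to the conductor-like model of acetonitrile moves the (trimethylsilyl)methyl member's barrier by +0.8 kcal/mol and the 4-cyanophenyl member's by -0.3 kcal/mol: the gap (the 4-cyanophenyl member's barrier less the (trimethylsilyl)methyl member's) goes from -3.7 kcal/mol to -4.8 kcal/mol and so moves by 1.1 kcal/mol.

Over 141 counted pairs, made of 99 reactions of this class, by size, the median move is 0.3 kcal/mol for a barrier and 0.3 kcal/mol for a gap, and eight gaps of ten move by 0.9 kcal/mol or less; where the gap is called in the gas phase, in 72 pairs, the order holds in the conductor-like model of acetonitrile in 54, turns in none and is too close to call in 18; this pair is among those counted.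

Turning to a further pair of the class, take the gap in the gas phase as the estimate of the gap in the conductor-like model of acetonitrile, usually to within 0.9 kcal/mol; a single barrier moves no further here than a gap: 0.3 kcal/mol in the median against 0.3 kcal/mol; the 0.9 kcal/mol comes from the spread of the gaps' moves and says nothing of the error of the continuum model.

This pair's gap moves by 1.1 kcal/mol, beyond the allowance of 0.9 kcal/mol; and the order stands: the lower barrier is the 4-cyanophenyl member's in the gas phase and in the conductor-like model of acetonitrile.

How often such an estimate holds was counted on some computed cases of the class; for further cases it may hold less often.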